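`c1ccc([C:5]#[N+:9][S-:6])cc1.CO[CH:8]=[CH2:3]`

Two bonds have to be made here, C5-C8 and S6-C3, and none has to break outright. C8-C3 drops to a single bond, and C5-N9 goes from the triple bond drawn in the starting material to the double bond drawn in the ring.

Look at the two partners as a synthetic chemist would. The first is `c1ccc([C:5]#[N+:9][S-:6])cc1`: a phenyl ring is attached to C5, and a short chain runs from C5 through N9 to S6, with a positive charge on N9 and a negative charge on S6. The second is `CO[CH:8]=[CH2:3]`: C8 carries the methoxy group and C3 is the methylene end of the carbon-carbon double bond. The two ends of the chain add across that double bond, C5 onto C8 and S6 onto C3.

The product is `CO[C@H:8]1[C:5](c2ccccc2)=[N:9][S:6][CH2:3]1`. It holds a five-membered ring with one nitrogen and one sulfur in it. In that product C5 carries the phenyl ring, N9 is bonded to C5 and S6, S6 is bonded to C3, and C8 keeps the methoxy group. The two formal charges of the starting material are gone from the drawing.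

The drawing leaves three things open. Where on the path does the transition state lie? How high is it? And do the two new bonds come in together, or one after the other?

The numbers need their terms stated, and here they are: the level is B3LYP-D3(BJ)/def2-SVP in the gas phase and the energies are given in electronic energy, unless something else is named; a barrier is counted from the complex of the two partners. Bond orders are Wiberg bond orders in the IAO basis and charges are IAO charges.

Begin at the reactant end of the path and look at the two pairs of atoms that end up bonded: at 1% of the stretch of the path in which the bonds change the electronic energy at B3LYP-D3(BJ)/def2-SVP in the gas phase is 8.8 kcal/mol above the complex of the two partners, with C5-C8 at 2.61 Å (bond order 0.05), S6-C3 at 2.95 Å (0.06).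

Next comes the top of the climb, the point a chemist planning this reaction looks for. The transition state lies at 39% of the stretch of the path in which the bonds change, and judged by how far the bond changes have come, the transition state is early. The height of that point comes out as a barrier of 16.8 kcal/mol in electronic energy above the complex of the two partners at B3LYP-D3(BJ)/def2-SVP in the gas phase, and beside it stands a barrier of 19.8 kcal/mol in electronic energy above the complex of the two partners at ωB97M-V/def2-TZVP//B3LYP-D3(BJ)/def2-SVP in the gas phase.

Now to the two new bonds and the question of their order. C5-C8 reaches half of its change at 49% of the stretch of the path in which the bonds change, and S6-C3 reaches half of its change at 52% of that stretch.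

Past the top, the same two pairs of atoms deserve a second look, now on the way to the ring: at 75% of the stretch of the path in which the bonds change the electronic energy at B3LYP-D3(BJ)/def2-SVP in the gas phase is 1.2 kcal/mol below the complex of the two partners, with C5-C8 at 1.74 Å (bond order 0.82), S6-C3 at 2.36 Å (0.76).

Seen over the whole stretch, the path runs in one stage.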